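Start with what hangs on the reacting carbons of `C/[CH:7]=[CH:8]/[CH2:1][CH2:9]/[CH:5]=[CH:4]/c1ccco1`. C7 carries a methyl group and C4 carries a furyl ring; between the two double bonds lie the methylene carbons C1 and C9. To reach `C[C@@H:7]([CH:8]=[CH2:1])[C@H:4](c1ccco1)[CH:5]=[CH2:9]`, C7-C4 forms and C1-C9 breaks. C8-C1 rises to a double bond, as does C9-C5, while C7-C8 drops to a single bond and C5-C4 does likewise. The reacting atoms make a ring of six at the saddle point, in the boat shape. The product has methyl and furyl on neighbouring carbons and two vinyl groups with methylene ends.

The forecaster reasoned that the energy balance would rest on how the double bonds are substituted and on whether one stays conjugated with the furan. It reasoned that both points should speak for the starting diene, so the rearrangement was expected to cost energy. For the climb, the forecaster thought that a boat should be costlier than a chair. The furyl group might help the saddle point a little, the forecaster argued, but it expected the methyl group and the energy cost of the product to push the climb up.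

Before any energy, the convention: what follows is electronic energy at ωB97M-V/def2-TZVP on geometries from B3LYP-D3(BJ)/def2-SVP in the gas phase wherever nothing else is named, with each barrier counted from the reactant at its lowest located minimum. For the balance between the two dienes the calculation gives a 6.3 kcal/mol reaction energy in electronic energy between the separate, relaxed molecules of the two sides at ωB97M-V/def2-TZVP//B3LYP-D3(BJ)/def2-SVP in the gas phase. The blind forecast of 8.0 kcal/mol for the reaction energy in electronic energy between the separate, relaxed molecules of the two sides at ωB97M-V/def2-TZVP//B3LYP-D3(BJ)/def2-SVP in the gas phase lies 1.7 kcal/mol over the calculated value and counts as a hit.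

Now the height of the saddle point, which comes out as a 48.4 kcal/mol barrier in electronic energy above the reactant at its lowest located minimum at ωB97M-V/def2-TZVP//B3LYP-D3(BJ)/def2-SVP in the gas phase. On that climb, the blind forecast of 40.0 kcal/mol for the barrier in electronic energy above the reactant at its lowest located minimum at ωB97M-V/def2-TZVP//B3LYP-D3(BJ)/def2-SVP in the gas phase lies 8.4 kcal/mol under the calculated value.

The starting point of the count can also be the end of the path itself, and from there the computed value is a 47.2 kcal/mol barrier in electronic energy above the minimum at the reactant end of the path at ωB97M-V/def2-TZVP//B3LYP-D3(BJ)/def2-SVP in the gas phase.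

Last comes the choice of method on unchanged geometries: keeping the structures of the saddle point and of the minima on both sides as B3LYP-D3(BJ)/def2-SVP gave them, the barrier in electronic energy above the reactant at its lowest located minimum in the gas phase is 40.3 kcal/mol at B3LYP-D3(BJ)/def2-SVP, 47.8 kcal/mol at M06-2X/6-31G(d), 49.4 kcal/mol at ωB97X-D/def2-SVP and 48.4 kcal/mol at ωB97M-V/def2-TZVP. Set against the geometry's own method, in electronic energy in the gas phase, the change from B3LYP-D3(BJ)/def2-SVP to M06-2X/6-31G(d)//B3LYP-D3(BJ)/def2-SVP raises the barrier, counted from the reactant at its lowest located minimum, by 7.5 kcal/mol. Likewise, in electronic energy in the gas phase, the change from B3LYP-D3(BJ)/def2-SVP to ωB97X-D/def2-SVP//B3LYP-D3(BJ)/def2-SVP raises the barrier, counted from the reactant at its lowest located minimum, by 9.0 kcal/mol.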